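`C/[CH:4]=[CH:9]/[CH:1]=[CH2:7].C[C:8](C(=O)C(F)(F)F)=[CH2:3]`

Start with the ring of six atoms in which the bonds change: C7, C1, C9, C4, C3 and C8, read around in that order. Keep it in view while you read the reaction as drawn: `C/[CH:4]=[CH:9]/[CH:1]=[CH2:7].C[C:8](C(=O)C(F)(F)F)=[CH2:3]>>C[C@@H:4]1[CH:9]=[CH:1][CH2:7][C@:8](C)(C(=O)C(F)(F)F)[CH2:3]1`. As drawn, from left to right, this step is a Diels-Alder reaction. Partner A is `[CH2:7]=[CH:1]/[CH:9]=[CH:4]/C`, which bears C1, C4, C7 and C9, and partner B is `[CH2:3]=[C:8](C)C(=O)C(F)(F)F`, which bears C3 and C8.

What has to happen in that ring? Two bonds form, C7-C8 and C4-C3. C8-C3 drops to a single bond, as do C7-C1 and C9-C4, while C1-C9 rises to a double bond. Now look at what sits on the ends. C7 and C3 are methylene ends, carrying nothing but hydrogens. C4 carries a methyl group. C8 carries a methyl group and the trifluoroacetyl group. The two new bonds therefore join different kinds of carbon.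

One convention before you go on: by bond order is meant the Wiberg bond order in the IAO basis, by charge the IAO charge, at B3LYP-D3(BJ)/def2-SVP. That leaves you with three questions. Do the two new bonds grow in step, or does one run on in front? Which partner hands electrons to which? And what does the whole thing cost?

Go to the saddle point, which has a single imaginary frequency of 432i cm-1; its shape is endo, with the trifluoroacetyl carbonyl group s-cis to the C8-C3 double bond. The optimised structure has 2.59 Å for C7-C8 and 2.04 Å for C4-C3 at the transition state. Set beside these, the finished ring has C7-C8 measuring 1.58 Å at the product end of the path and C4-C3 measuring 1.54 Å. How do the bond orders read? The bond order of C7-C8 at the transition state, 0.20, is smaller than that of C4-C3, 0.48. In terms of progress, C7-C8 has made 20% of its change in bond order at the transition state, and C4-C3 has made 48% of its change in bond order. And the sequence along the path? Along the path C4-C3 changes before C7-C8, and along the path the bonds change in one stage. Where does this point lie between reactant and product? This is an early transition state.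

Now the electrons. Which way can they go? Compare the two frontier gaps: the gap from the HOMO of partner B to the LUMO of partner A at B3LYP-D3(BJ)/def2-SVP, 7.0 eV, is larger than the gap from the HOMO of partner A to the LUMO of partner B at B3LYP-D3(BJ)/def2-SVP, 3.7 eV. Then count the charge on each side: partner A has given up 0.17 e of charge at the transition state, and partner B has taken up 0.17 e of charge at the transition state.

How high is the climb? Energies are given in electronic energy at ωB97M-V/def2-TZVP//B3LYP-D3(BJ)/def2-SVP in the gas phase and a barrier is counted from the separated molecules, unless something else is named. On that footing, the calculation gives a 16.3 kcal/mol barrier at ωB97M-V/def2-TZVP//B3LYP-D3(BJ)/def2-SVP in the gas phase, in electronic energy, above the separated molecules. What does it cost to bend each partner into shape? The electronic distortion energy of partner A at B3LYP-D3(BJ)/def2-SVP in the gas phase, 18.8 kcal/mol, is larger than that of partner B, 13.1 kcal/mol. Against this stands an electronic interaction energy of -23.0 kcal/mol between the two distorted partners at the transition state at B3LYP-D3(BJ)/def2-SVP in the gas phase. The 18.8 kcal/mol of electronic energy to distort partner A, the 13.1 kcal/mol of electronic energy to distort partner B and the electronic interaction energy of -23.0 kcal/mol between them add up to the barrier of 8.9 kcal/mol in electronic energy above the separated molecules at B3LYP-D3(BJ)/def2-SVP in the gas phase. And where does the step end? It closes with a reaction energy of -42.0 kcal/mol at ωB97M-V/def2-TZVP//B3LYP-D3(BJ)/def2-SVP in the gas phase, in electronic energy, between the separate, relaxed molecules of the two sides.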